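On the board you have `CC(C)(C)[C@@H:6]1[CH2:8][O:7][C:3]1=O>>CC(C)(C)[CH:6]=[C:3]=O.[CH2:8]=[O:7]`: find C6-C8 and O7-C3 in it, the two bonds that have to break. As drawn, from left to right, this step is a [2+2] cycloreversion of a beta-lactone to a ketene and a carbonyl compound. What has to be made? C6-C3 rises to a double bond, and C8-O7 rises to a double bond, and no two atoms that were apart in the reactant become joined. Now walk round the reactant with me. It holds a four-membered ring of C3, C6, C8 and O7. C3 is the carbonyl carbon: it bears the exocyclic oxygen, and its ring neighbours are O7 and C6. What sits on C6? A tert-butyl group and one hydrogen, beside the two ring bonds to C3 and C8. C6 is a stereocentre, drawn as one configuration. And C8? It is a methylene carbon with two hydrogens, bonded to C6 and O7, and it carries no substituent. O7 is the ring oxygen, with C3 and C8 as its neighbours. Notice the pairing in the ring: the two bonds that break lie opposite each other, and so do the two that become double bonds. What do you get on the right? Two molecules. One is tert-butylketene, where C6 bears the tert-butyl group and one hydrogen, and two double bonds meet at C3, one to C6 and one to the oxygen it has carried all along. The other is formaldehyde, with C8 bearing its two hydrogens and O7 as the carbonyl oxygen. The stereocentre at C6 is gone. Barriers from the reactant at its lowest located minimum, in electronic energy, in the gas phase, on geometries optimised at B3LYP-D3(BJ)/def2-SVP. From M06-2X/def2-TZVP to ωB97M-V/def2-TZVP this step's barrier goes from 61.2 kcal/mol to 61.2 kcal/mol: by 0.0 kcal/mol. That move has a median of +0.7 kcal/mol in its class (164 steps computed alike) and runs from +0.1 kcal/mol to +1.6 kcal/mol in eight of ten: this step lies under the lower end of that span. In eight of ten or more of these steps the class's median, added to the barrier at M06-2X/def2-TZVP, gave the barrier at ωB97M-V/def2-TZVP to within 0.9 kcal/mol: on a next step of the class computed alike allow for that much. On this step itself 61.2 kcal/mol with the median added gives 61.9 kcal/mol, 0.7 kcal/mol from the 61.2 kcal/mol at ωB97M-V/def2-TZVP: within that allowance; the allowance is the longer of the span's two sides, so a step beyond the span's nearer end can still lie within the allowance; with nothing added the two barriers lie 0.0 kcal/mol apart; this step is itself among the 164 steps counted.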